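`CC(=O)O[C:8]([CH:7]=[CH2:2])=[CH2:9].C[C:4](C)=[CH:1][N+](=O)[O-]`

We begin at the board with the ring of reacting atoms, six of them at the saddle point, C2, C7, C8, C9, C4 and C1, in the step we write out as `CC(=O)O[C:8]([CH:7]=[CH2:2])=[CH2:9].C[C:4](C)=[CH:1][N+](=O)[O-]>>CC(=O)O[C:8]1=[CH:7][CH2:2][C@H:1]([N+](=O)[O-])[C:4](C)(C)[CH2:9]1`. As drawn, from left to right, this step is a Diels-Alder reaction. On the left we have a chain of four carbons, C2, C7, C8 and C9, with an acetoxy group on C8. Its partner carries a nitro group on C1 and two methyl groups on C4. Two bonds form, C2-C1 and C9-C4. C2-C7 drops to a single bond, C8-C9 drops to a single bond, and C1-C4 drops to a single bond, while C7-C8 rises to a double bond. The product, `CC(=O)O[C:8]1=[CH:7][CH2:2][C@H:1]([N+](=O)[O-])[C:4](C)(C)[CH2:9]1`, is a ring of six carbons with its double bond between C7 and C8.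

The saddle point, which is endo, and the minima on both sides were optimised at B3LYP-D3(BJ)/def2-SVP, and every other level we use today is a single point on those geometries. What barrier does each level give? How far does each one stand from the barrier at the geometry's own level? And what reaction energy goes with it?

Here the level is B3LYP-D3(BJ)/def2-SVP in the gas phase, energies are told in electronic energy and a barrier is measured from the separated molecules, save where something else is named. For the saddle point, the calculation has a barrier that comes to 13.3 kcal/mol above the separated molecules, in electronic energy at B3LYP-D3(BJ)/def2-SVP in the gas phase. Across the whole step we read a reaction energy that comes to -47.6 kcal/mol between the separate, relaxed molecules of the two sides, in electronic energy at B3LYP-D3(BJ)/def2-SVP in the gas phase.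

Now we take PBE0-D3(BJ)/def2-SVP. This single point returns a barrier that comes to 11.9 kcal/mol above the separated molecules, in electronic energy at PBE0-D3(BJ)/def2-SVP//B3LYP-D3(BJ)/def2-SVP in the gas phase. For the two ends of the step we find a reaction energy that comes to -57.4 kcal/mol between the separate, relaxed molecules of the two sides, in electronic energy at PBE0-D3(BJ)/def2-SVP//B3LYP-D3(BJ)/def2-SVP in the gas phase. Going from B3LYP-D3(BJ)/def2-SVP to PBE0-D3(BJ)/def2-SVP//B3LYP-D3(BJ)/def2-SVP, in electronic energy in the gas phase, lowers the barrier, counted from the separated molecules, by 1.4 kcal/mol.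

Next we change the basis set and write up PBE0-D3(BJ)/def2-TZVP. The saddle point now comes out with a barrier that comes to 15.4 kcal/mol above the separated molecules, in electronic energy at PBE0-D3(BJ)/def2-TZVP//B3LYP-D3(BJ)/def2-SVP in the gas phase. The two ends of the step give a reaction energy that comes to -51.2 kcal/mol between the separate, relaxed molecules of the two sides, in electronic energy at PBE0-D3(BJ)/def2-TZVP//B3LYP-D3(BJ)/def2-SVP in the gas phase. Going from B3LYP-D3(BJ)/def2-SVP to PBE0-D3(BJ)/def2-TZVP//B3LYP-D3(BJ)/def2-SVP, in electronic energy in the gas phase, raises the barrier, counted from the separated molecules, by 2.1 kcal/mol.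

The final entry on the board is ωB97X-D/6-311+G(d,p). Here we get a barrier that comes to 19.6 kcal/mol above the separated molecules, in electronic energy at ωB97X-D/6-311+G(d,p)//B3LYP-D3(BJ)/def2-SVP in the gas phase. Beside it we write a reaction energy that comes to -51.6 kcal/mol between the separate, relaxed molecules of the two sides, in electronic energy at ωB97X-D/6-311+G(d,p)//B3LYP-D3(BJ)/def2-SVP in the gas phase. Going from B3LYP-D3(BJ)/def2-SVP to ωB97X-D/6-311+G(d,p)//B3LYP-D3(BJ)/def2-SVP, in electronic energy in the gas phase, raises the barrier, counted from the separated molecules, by 6.3 kcal/mol.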